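Problem. Consider the reaction `C[C:9](O)=[C:4](C)C.C[CH2:2][CH3:5]>>C[CH:2]=[CH2:5].C[CH:9](O)[CH:4](C)C`, in which propane hands two hydrogen atoms to an enol. How high is the barrier, and what kind of transition state, by position, does the step have? The saddle point and the energies are the RGD1 data set's: electronic energies at B3LYP-D3/TZVP in the gas phase, each side as the set optimised it, each molecule on its own. The set assigned the saddle point to this reaction with a trained classifier and reports no path followed from it at a DFT level. Bond orders (Wiberg, IAO basis) and IAO charges are ours, at B3LYP-D3(BJ)/def2-SVP on the set's geometries.

Which bonds change? In the reactants H2 sits on C2 and H5 on C5 of `C[CH2:2][CH3:5]`, and C9 and C4 are joined by a double bond in `C[C:4](C)=[C:9](C)O`. In the products the former H2 is bonded to C9, the carbon that bears the hydroxyl group, and H5 to C4, the carbon with two methyl groups. So C2-H2 breaks and C5-H5 breaks, H2-C9 forms and H5-C4 forms, C2-C5 rises to a double bond, and C9-C4 drops to a single bond. The six reacting atoms form a ring at the saddle point.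

How high should the barrier be? The forecaster reasoned that two strong bonds from carbon to hydrogen would have to be loosened while the double bond is only partly used up. It thought that the hydroxyl group, the methyl groups and the secondary carbon would ease this only slightly, so a costly step was expected.

For the climb the calculation gives a barrier above the separate reactants that comes to 54.0 kcal/mol. The blind forecast of 52.0 kcal/mol for the barrier was 2.0 kcal/mol too low, which counts as a hit. The two sides differ by a reaction energy that comes to 5.5 kcal/mol, and the way back has a 48.5 kcal/mol reverse barrier above the separate products.

How stretched are the breaking bonds? The forecaster expected both hydrogens to lie roughly between their two carbons. It reasoned that the secondary bond is the weaker one and should be stretched more than the primary one.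

The optimised saddle point has C2-H2 measuring 1.40 Å at the transition state and C5-H5 measuring 1.35 Å. On the secondary bond: the forecast of 1.41 Å for C2-H2 was 0.01 Å too long, which counts as a hit. As to the primary one, the forecast of 1.37 Å for C5-H5 was 0.02 Å too long, which counts as a hit.

Where does the transition state stand? By bond order, the four forming and breaking bonds have made 50% of their change in bond order on average, and this is a central transition state.

Answer: a barrier of 54.0 kcal/mol above the separate reactants at B3LYP-D3/TZVP; a central transition state.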